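What does this molecule turn into, and how high is the barrier on the way?

Start from the drawing, `C/[C:2](N[C:9](=O)[C:4]#N)=[CH:8]/N>>C[C:2]1([CH:8](N)[C:4]#N)N[C:9]1=O`. What changes in this step is this: two carbon-carbon bonds form, a carbon-carbon bond breaks and a carbon-carbon double bond becomes a single bond; the class of this step holds steps that start from one molecule, taken from a public data set and computed anew, that share one pattern of such changes with it. The class takes in which changing bonds share an atom and leaves out all else in a structure; in size the members go up to 10 non-hydrogen atoms.

Now look at what sits on the four carbons that react. The reactant is one open-chain molecule with one carbon-carbon double bond, C2-C8. C2 carries a methyl group and the nitrogen of an amide, and that nitrogen also carries one hydrogen. C8 carries an amino group and one hydrogen. The amide nitrogen is bonded to the carbonyl carbon C9, whose other neighbour is C4, the carbon of a cyano group.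

C9-C2 forms as a new bond, and C8-C4 forms as a new bond too. C9-C4 breaks, and the cyano group passes from C9 to C8. C2-C8 drops to a single bond. The four carbons C2, C8, C4 and C9 are the reacting atoms, and at the saddle point they form a ring of four atoms.

New in the product is a ring of three atoms, made of C2, C9 and the amide nitrogen, with the carbonyl oxygen on C9. C2 now bears the methyl group and C8 as a side chain, and C8 bears the amino group, the cyano group and one hydrogen.

Measured from the minimum at the reactant end of the path, the two barriers share one level, B3LYP-D3(BJ)/def2-SVP in the gas phase, which also gave geometries and harmonic frequencies; in this class one molecule passes through the saddle point. At absolute zero the vibrations still hold energy, the zero-point energy; its change up to the saddle point corrects the electronic barrier. For this step the calculation gives 87.6 kcal/mol in electronic energy and 85.0 kcal/mol with zero-point energy: its correction is -2.6 kcal/mol. Four in five of 257 counted steps of the class show a correction from -3.1 kcal/mol to -1.3 kcal/mol, median -2.0 kcal/mol; this step's correction lies inside that range. A margin of 1.1 kcal/mol around the electronic barrier less 2.0 kcal/mol took in at least four in five of these steps: keep it for a further step. Checked on this step itself: 85.6 kcal/mol from the rule, 85.0 kcal/mol from the calculation, a distance of 0.6 kcal/mol, inside the margin.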